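`Fc1c(F)c(F)c([C:9]([CH:1]=[C:6]=[O:7])=[O:4])c(F)c1F.C[C:8]#[CH:2]`

In the oxoketene, the ketene carbon C6 carries the oxygen O7 and is bonded to C1, and C1 is bonded to the ketone carbon C9. C9 bears the ketone oxygen O4 and a pentafluorophenyl ring. In the alkyne, the triple bond joins C8, which bears the methyl group, to C2, which bears a hydrogen. The reaction as drawn is `Fc1c(F)c(F)c([C:9]([CH:1]=[C:6]=[O:7])=[O:4])c(F)c1F.C[C:8]#[CH:2]>>C[c:8]1[c:6](=[O:7])[cH:1][c:9](-c2c(F)c(F)c(F)c(F)c2F)[o:4][cH:2]1`. As drawn, from left to right, this step is a [4+2] cycloaddition of an alpha-oxoketene with an alkyne to a 4H-pyran-4-one. Two bonds form, O4-C2 and C6-C8. The product holds a six-membered ring. As drawn, O4-C9 drops to a single bond, C1-C6 drops to a single bond, C2-C8 drops from a triple to a double bond, and C9-C1 gains double-bond character.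

The forecaster reasoned that the fluorinated ring would make C6 an unusually hungry electrophile. It reasoned that C8 would be the richer end of the alkyne, which is probably mistaken, since the methyl group tends to make the terminal carbon, C2, the richer end. The ketone oxygen should be a weak nucleophile, and C2 would have to pivot into place. The forecaster expected C6-C8 to change before O4-C2. The forecaster expected one stage, since the charge developing at C2 should be too poorly stabilised for a zwitterion to survive. The stiff triple bond and the cumulene unit should both work against an easy addition. The forecaster judged the transition state to be central, since C6-C8 should already be largely made there.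

Two conventions apply to everything that comes next. Barriers are counted from the complex of the two partners; unless something else is named they are given in electronic energy, in the gas phase, at B3LYP-D3(BJ)/def2-SVP. Charges are IAO charges and bond orders are Wiberg bond orders in the IAO basis.

The atoms to watch are O4 with C2, and C6 with C8. 4% into the stretch of the path in which the bonds change, the electronic energy at B3LYP-D3(BJ)/def2-SVP in the gas phase stands at 13.4 kcal/mol above the complex of the two partners; O4-C2 is 2.41 Å long (bond order 0.05), C6-C8 is 2.50 Å long (0.09).

Where does the transition state lie? The transition state lies at 34% of the stretch of the path in which the bonds change. The blind forecast that the transition state would be central does not hold: judged by how far the bond changes have come, the transition state is early. For the saddle point, the calculation finds a barrier of 20.4 kcal/mol in electronic energy above the complex of the two partners at B3LYP-D3(BJ)/def2-SVP in the gas phase. Beside that figure stands a barrier of 26.7 kcal/mol in electronic energy above the complex of the two partners at ωB97M-V/def2-TZVP//B3LYP-D3(BJ)/def2-SVP in the gas phase. On the height of the climb, the blind forecast of 22.0 kcal/mol for the barrier in electronic energy above the complex of the two partners at B3LYP-D3(BJ)/def2-SVP in the gas phase lies 1.6 kcal/mol over the calculated value and counts as a hit. As for the shape of the profile, the blind forecast that the path would run in one stage holds: the path has a single stage.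

How far has each new bond come at the transition state? At the transition state, C6-C8 is further along than O4-C2. C6-C8 is half changed at 46% of the stretch of the path in which the bonds change, and O4-C2 is half changed at 59% of that stretch. The blind forecast that C6-C8 would change before O4-C2 along the path has the numbers leaning in its favour: they put C6-C8 ahead, though not by enough on every measure for a firm call.

The same two pairs of atoms, O4 with C2 and C6 with C8, come up once more. 50% into the stretch of the path in which the bonds change, the electronic energy at B3LYP-D3(BJ)/def2-SVP in the gas phase stands at 15.7 kcal/mol above the complex of the two partners; O4-C2 is 2.07 Å long (bond order 0.40), C6-C8 is 1.86 Å long (0.59). At 50% of that stretch the path is not yet at its end: the energy there lies 73.8 kcal/mol above the minimum at the product end of the path. The calculation gives a reaction energy in electronic energy between the minima at the two ends of the path at B3LYP-D3(BJ)/def2-SVP in the gas phase that comes to -58.1 kcal/mol.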